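The bonds to make and break come straight off the drawn reaction: `C/[N:1]=[C:9](\C(F)(F)F)[O:6][c:4]1ccc(Cl)cc1>>C[N:1]([C:9](C(F)(F)F)=[O:6])[c:4]1ccc(Cl)cc1`. As drawn, from left to right, this step is a Chapman rearrangement.

At the aryl carbon, C4-N1 forms and C4-O6 breaks. The other two changes lie in the link between those atoms: O6-C9 rises to a double bond, and C9-N1 drops to a single bond.

Now the reactant, as drawn. It is an open-chain aryl imidate, and its reacting atoms stand in a row: C4 is bonded to O6, O6 to C9, and C9 to N1. N1 and C4 have no bond to each other here, and they are the two ends of that row. C9 carries three groups: the trifluoromethyl group, O6 through a single bond, and N1 through a double bond. N1 bears one methyl group beside its double bond and has no hydrogen. O6 is a bridging oxygen with two single bonds. C4 is one carbon of a six-membered benzene ring. The ring holds a chlorine at the para position relative to C4, and its other four carbons each carry a hydrogen.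

The molecule is neutral, with no formal charge on any atom, and the product has the same atoms in a new connection, so one molecule goes in and one comes out. The methyl group, the trifluoromethyl group and the chlorine stay attached where they are, and none of their bonds is among the four that change.

What is new in the product is the amide: N1 bears the methyl group, the chlorophenyl ring and C9, while C9 bears O6 as a carbonyl oxygen next to the trifluoromethyl group.

In this class one molecule passes through the saddle point; level, geometries and harmonic frequencies: B3LYP-D3(BJ)/def2-SVP; an ideal gas, 298.15 K, 1 atm; barriers count from the reactant at its lowest located minimum. The Gibbs free energy of activation is the electronic barrier plus the changes in zero-point energy and thermal enthalpy, plus the entropy term, which is minus the temperature times the change in entropy. A correction of -1.0 kcal/mol leads from 43.9 kcal/mol in electronic energy to 42.9 kcal/mol in free energy. Over 127 counted reactions of the class: a median of -1.0 kcal/mol, -1.7 kcal/mol to -0.5 kcal/mol for four in five; here it lies inside that range. For a further reaction of the class: its electronic barrier less 1.0 kcal/mol, margin 0.7 kcal/mol: enough in at least four of five counted reactions. For this reaction the median correction gives 42.9 kcal/mol, the computed barrier 42.9 kcal/mol: a gap of 0.0 kcal/mol, inside the margin.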